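I start with the drawing and nothing else: `C=C/[CH:8]=[N+:9](/C)[CH2-:3].C[C:5]#[C:1]C(F)F>>C=C[C@H:8]1[N:9](C)[CH2:3][C:5](C)=[C:1]1C(F)F`. What sits on the reacting atoms? C8 carries a vinyl group and one hydrogen. N9 carries a methyl group and the formal positive charge. C3 is a methylene end with the formal negative charge. On the other partner, C1 carries a difluoromethyl group and C5 carries a methyl group.

Now I pair the ends. C8 goes to C1, and C3 goes to C5. Two bonds form: C8-C1 and C3-C5. C8-N9 drops to a single bond. C1-C5 is drawn triple in the alkyne and double in the product.

As drawn, from left to right, this step is a 1,3-dipolar cycloaddition of an azomethine ylide to an alkyne.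

At the saddle point the reacting atoms form a ring of five atoms. The saddle point and the minima on both sides were optimised at B3LYP-D3(BJ)/def2-SVP. Every other level is a single point on those structures. I fix my setting now. The setting, unless another is named: electronic energy, B3LYP-D3(BJ)/def2-SVP, the gas phase, with a barrier measured from the complex of the two partners.

Two things are open. How far does the barrier shift when I leave the geometry's own level? And how high is it at each level?

I take the shifts now. I begin with the level that changes only the basis set. Here, going from B3LYP-D3(BJ)/def2-SVP to B3LYP-D3(BJ)/6-31G(d)//B3LYP-D3(BJ)/def2-SVP, in electronic energy in the gas phase, moves the barrier, counted from the complex of the two partners, by 0.8 kcal/mol: the two values count as about the same.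

Next I keep the basis set of the geometry's own level and change the functional. Two levels do this. Going from B3LYP-D3(BJ)/def2-SVP to PBE0-D3(BJ)/def2-SVP//B3LYP-D3(BJ)/def2-SVP, in electronic energy in the gas phase, lowers the barrier, counted from the complex of the two partners, by 1.5 kcal/mol. Going from B3LYP-D3(BJ)/def2-SVP to ωB97X-D/def2-SVP//B3LYP-D3(BJ)/def2-SVP, in electronic energy in the gas phase, raises the barrier, counted from the complex of the two partners, by 1.1 kcal/mol.

Two levels remain, and they share a basis set of their own. Going from B3LYP-D3(BJ)/def2-SVP to M06-2X/def2-TZVP//B3LYP-D3(BJ)/def2-SVP, in electronic energy in the gas phase, raises the barrier, counted from the complex of the two partners, by 1.3 kcal/mol. Going from B3LYP-D3(BJ)/def2-SVP to ωB97M-V/def2-TZVP//B3LYP-D3(BJ)/def2-SVP, in electronic energy in the gas phase, moves the barrier, counted from the complex of the two partners, by 0.1 kcal/mol: the two values count as about the same.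

Now I want the barriers themselves, in the same order. The geometry's own level opens the list, with a barrier of 5.4 kcal/mol in electronic energy above the complex of the two partners at B3LYP-D3(BJ)/def2-SVP in the gas phase. The level with the changed basis set has a barrier of 4.6 kcal/mol in electronic energy above the complex of the two partners at B3LYP-D3(BJ)/6-31G(d)//B3LYP-D3(BJ)/def2-SVP in the gas phase. Next in line is a barrier of 3.9 kcal/mol in electronic energy above the complex of the two partners at PBE0-D3(BJ)/def2-SVP//B3LYP-D3(BJ)/def2-SVP in the gas phase. Then comes a barrier of 6.5 kcal/mol in electronic energy above the complex of the two partners at ωB97X-D/def2-SVP//B3LYP-D3(BJ)/def2-SVP in the gas phase. The pair with the shared basis set closes the list. One of the two has a barrier of 6.7 kcal/mol in electronic energy above the complex of the two partners at M06-2X/def2-TZVP//B3LYP-D3(BJ)/def2-SVP in the gas phase. The other has a barrier of 5.5 kcal/mol in electronic energy above the complex of the two partners at ωB97M-V/def2-TZVP//B3LYP-D3(BJ)/def2-SVP in the gas phase.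

One question is left. What does the whole step come to, from one end of the path to the other? I go through the levels once more, in the same order. I begin with a reaction energy that comes to -69.8 kcal/mol in electronic energy between the minima at the two ends of the path at B3LYP-D3(BJ)/def2-SVP in the gas phase. Beside it I set a reaction energy that comes to -72.3 kcal/mol in electronic energy between the minima at the two ends of the path at B3LYP-D3(BJ)/6-31G(d)//B3LYP-D3(BJ)/def2-SVP in the gas phase. Next I write down a reaction energy that comes to -80.3 kcal/mol in electronic energy between the minima at the two ends of the path at PBE0-D3(BJ)/def2-SVP//B3LYP-D3(BJ)/def2-SVP in the gas phase. Then I have a reaction energy that comes to -80.5 kcal/mol in electronic energy between the minima at the two ends of the path at ωB97X-D/def2-SVP//B3LYP-D3(BJ)/def2-SVP in the gas phase. The shared basis set comes last, and the calculation gives a reaction energy that comes to -69.9 kcal/mol in electronic energy between the minima at the two ends of the path at M06-2X/def2-TZVP//B3LYP-D3(BJ)/def2-SVP in the gas phase. Its partner level has a reaction energy that comes to -76.8 kcal/mol in electronic energy between the minima at the two ends of the path at ωB97M-V/def2-TZVP//B3LYP-D3(BJ)/def2-SVP in the gas phase.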